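`C1COC([C:4](=[O+:5][O-:8])[CH:7]2OCCO2)O1>>C1COC([C:4]([O:5][OH:8])=[C:7]2OCCO2)O1`

`FC(F)[C:4](=[O+:5][O-:8])[CH:7](F)F>>FC(F)[C:4]([O:5][OH:8])=[C:7](F)F`

One class holds both reactions shown: taken from left to right as drawn, either one is a 1,4-shift of a hydrogen from the syn alkyl group of a carbonyl oxide to its end oxygen.

In the 1,3-dioxolan-2-yl member and the difluoromethyl member alike, the left-hand side is a carbonyl oxide: C4 is double-bonded to O5, which carries a positive formal charge and is bonded to O8, which carries a negative one. C4 also bears two identical groups, and C7, the attached carbon of one of them, holds H7. The right-hand side of each reaction has no formal charges, and the former H7 stands on O8. The H7-O8 bond is new on that side and the H7-C7 bond is gone; C7-C4 rises to a double bond, and C4-O5 drops to a single bond. The group that is changed from one member to the other is the one on C4. In the 1,3-dioxolan-2-yl member it is a five-membered ring attached through the carbon between its two oxygens; in the difluoromethyl member it is a carbon with two fluorines and a hydrogen. On each side, that group sits directly on C4, an atom whose bonds change. The second copy of the group contains C7, so the two ring oxygens or the two fluorines of that copy stand on C7, also an atom whose bonds change.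

A reaction energy is, for both members, the difference between the reactant and the product, each at its lowest located minimum, left-hand side subtracted from right-hand side; the level B3LYP-D3(BJ)/def2-SVP and electronic energy are common to the four reaction energies; two reaction energies within 1.0 kcal/mol of each other are too close to call; otherwise the more negative one is named as the lower; the four numbers rest on the structures optimised in the gas phase.

In the gas phase, -29.9 kcal/mol is computed as the reaction energy of the 1,3-dioxolan-2-yl member, -24.3 kcal/mol as that of the difluoromethyl member; the 1,3-dioxolan-2-yl member's reaction energy is the lower of the two, by 5.6 kcal/mol.

The 1,3-dioxolan-2-yl member's reaction energy in a conductor-like polarizable continuum model of toluene amounts to -30.5 kcal/mol, the difluoromethyl member's to -23.7 kcal/mol; the two differ by 6.8 kcal/mol, with the 1,3-dioxolan-2-yl member the lower.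

The difluoromethyl member's reaction energy less the 1,3-dioxolan-2-yl member's equals the energy of an exchange on paper, in which the difluoromethyl member's reaction runs forwards and the 1,3-dioxolan-2-yl member's backwards.

From the gas phase to the conductor-like model of toluene, -0.6 kcal/mol is the shift of the 1,3-dioxolan-2-yl member's reaction energy and +0.6 kcal/mol that of the difluoromethyl member's; with its sign, the difference is +5.6 kcal/mol before and +6.8 kcal/mol after the change, 1.2 kcal/mol apart.

For 82 pairs from 38 reactions of the class, the median sizes are 1.9 kcal/mol for the shift of a reaction energy and 0.6 kcal/mol for the change of a difference; in eight pairs out of ten the change stays at 1.0 kcal/mol or less; a lower member can be named in the gas phase in 67 pairs: in the conductor-like model of toluene the same member is lower in 62, the other in none, and the call is too close in 5; this pair was itself counted.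

If a further pair from the class is to be judged, the difference in the gas phase serves as the estimate in the conductor-like model of toluene, to within 1.0 kcal/mol eight times out of ten; of the 67 ranked pairs the ranking survives in 62; for a single reaction energy the median shift is 1.9 kcal/mol, two times the difference's 0.6 kcal/mol or more; agreement between the two settings is counted; the accuracy of the continuum model is a separate matter.

This pair: a change of 1.2 kcal/mol in the difference, outside the 1.0 kcal/mol that covers eight pairs in ten; and the 1,3-dioxolan-2-yl member keeps the lower reaction energy from the gas phase to the conductor-like model of toluene.

How often such an estimate holds was counted on some computed cases of the class; for further cases it may hold less often.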